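Student: Which bonds have to be made and which have to be broken in `C[Si](C)(C)[C:1]#[N+:9][O-:2].CO[C:7]#[CH:5]>>CO[c:7]1[c:1]([Si](C)(C)C)[n:9][o:2][cH:5]1`?

Tutor: Two bonds have to be made, C1-C7 and O2-C5, and the drawing shows no bond broken outright. As drawn, from left to right, this step is a 1,3-dipolar cycloaddition of a nitrile oxide to an alkyne. Take the left side one molecule at a time. The nitrile oxide carries a trimethylsilyl group on C1, and a triple bond joins C1 to N9. N9 bears a formal positive charge, and O2, bonded to N9, bears a formal negative charge. The alkyne has a methoxy group on C7 and a hydrogen on C5, with a triple bond between these two carbons. N9 stands between C1 and O2, so the chain C1, N9, O2 and the pair C7, C5 make up the new ring. The right side holds one molecule, an isoxazole, a ring of five atoms that carries no formal charges. In this ring, C1-C7 links the carbon with the trimethylsilyl group to the carbon with the methoxy group, and O2-C5 links the oxygen to the carbon with the hydrogen. C1-N9, a triple bond on the left, is a double bond on the right, and C7-C5 is drawn in the same way.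

By reaction energy is meant the difference between the separate, relaxed molecules of the two sides; both levels are run on one set of geometries, from B3LYP-D3(BJ)/def2-SVP; the energies are electronic, in the gas phase. At B3LYP-D3(BJ)/def2-SVP this step's reaction energy is -71.9 kcal/mol; at ωB97M-V/def2-TZVP it is -73.4 kcal/mol; the shift is -1.5 kcal/mol. Among the 231 steps counted for this class, the same change of level shifts the reaction energy by -3.5 kcal/mol in the median, by -4.5 kcal/mol to -2.6 kcal/mol in eight of ten; this step, one of those counted, lies over that span. Given a further step of the class, take 3.5 kcal/mol off its reaction energy at B3LYP-D3(BJ)/def2-SVP to estimate the one at ωB97M-V/def2-TZVP, usually to within 1.0 kcal/mol, as far as that span reaches from the median; it is the shift's spread that the margin measures: how near either level comes to the true value is another matter. Applied to this step, the rule turns -71.9 kcal/mol into -75.4 kcal/mol (less 3.5 kcal/mol); the calculation at ωB97M-V/def2-TZVP has -73.4 kcal/mol; the difference, 2.0 kcal/mol, is outside the margin.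

How often such an estimate holds was counted on some computed cases of the class; for further cases it may hold less often.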